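Which bonds have to be made and broken in `C[B:6](C)[CH2:3][C:4](c1ccc(Cl)cc1)=[O:7]>>C[B:6](C)[O:7][C:4](c1ccc(Cl)cc1)=[CH2:3]`, and how far does the barrier of this step depend on the calculation behind it?

B6-O7 has to be made and B6-C3 has to be broken. The step drawn here, read from left to right, is a 1,3-shift of boron from carbon to oxygen in an alpha-boryl ketone.

Begin with the reactant, `C[B:6](C)[CH2:3][C:4](=[O:7])c1ccc(Cl)cc1`. It is one neutral molecule, and the step involves no second partner. Boron B6 is three-coordinate: it carries two methyl groups and a bond to C3, and both methyl groups stay on it through the step. C3 is a methylene carbon with two hydrogens, and it stands between B6 and the carbonyl carbon C4. C4 carries the doubly bonded oxygen O7 and a benzene ring, and that six-membered ring has a chlorine atom para to C4. O7 is bonded to C4 alone in the reactant, and it has no formal charge. Read along the chain and you meet B6, C3, C4 and O7, with boron and oxygen at the two ends of a chain of four atoms.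

Two other bonds change besides the ones you asked about: C3-C4 rises to a double bond, and C4-O7 drops to a single bond. No hydrogen moves, and the chlorine-bearing ring stays as drawn.

The product, `[CH2:3]=[C:4]([O:7][B:6](C)C)c1ccc(Cl)cc1`, has boron on oxygen: B6-O7 is the new bond, O7 now bears B6 and C4, and C3 is now the methylene end of a carbon-carbon double bond to C4, which still bears the ring.

The geometries come from B3LYP-D3(BJ)/def2-SVP; the barriers, electronic energies in the gas phase, count from the reactant at its lowest located minimum. Between M06-2X/def2-TZVP and ωB97M-V/def2-TZVP this step's barrier moves by +0.6 kcal/mol: from 7.8 kcal/mol to 8.4 kcal/mol. Of its class 64 steps are computed alike: for them that move has a median of +0.5 kcal/mol, and eight of ten lie between +0.1 kcal/mol and +1.0 kcal/mol: this step lies inside that span. A small median move, +0.5 kcal/mol: what counts on a next step of this class computed alike is the allowance, 0.5 kcal/mol around the barrier at M06-2X/def2-TZVP with the median added: it held in eight of ten or more of these steps. On this step itself 7.8 kcal/mol with the median added gives 8.3 kcal/mol, 0.1 kcal/mol from the 8.4 kcal/mol at ωB97M-V/def2-TZVP: within that allowance; with nothing added the two barriers lie 0.6 kcal/mol apart; this step is one of the 64 steps counted.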